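How high is the barrier of the step `COC(=O)[C:6]1=[C:9](c2cccc(Cl)c2)[CH2:2][C:5](=[O:1])[CH2:4]1>>COC(=O)[C:6]([C:9](c1cccc(Cl)c1)=[CH2:2])=[CH2:4].[C-:5]#[O+:1]`, how far have its changing bonds come at the transition state, and how does a forecast made from the structures compare with the calculation?

The forecaster could see the structures, the bonds that change, the level of theory and the medium; it could see no number of the calculation. The structures show this much. The reactant is a five-membered cyclic ketone. C5 carries O1, C2 and C4 are methylene carbons, C6 bears the ester group and C9 bears the chlorinated aryl group. C6 and C9 share the ring double bond. C2-C5 and C4-C5 break, and C5 leaves with O1 as carbon monoxide. C2-C9 and C6-C4 rise to double bonds, while C9-C6 drops to a single bond. The open product is a diene with C2 and C4 as its terminal methylene ends. The step drawn here, read from left to right, is a cheletropic loss of carbon monoxide from a cyclic ketone to a diene.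

The forecaster reasoned that two strong carbon-carbon bonds would have to lengthen before the new conjugation and the carbon-oxygen triple bond paid anything back. It judged the step to be costly on that account. The forecaster expected the ester group and the chlorinated aryl group to extend the conjugation of the emerging diene, and it reasoned that the barrier would sit slightly under that of an unsubstituted ring. The forecaster argued that these groups lay two carbons away from the breaking bonds, so their influence should be small. The forecaster pictured C2-C5 and C4-C5 stretching near-synchronously in one motion. The transition state should then lie roughly midway along the path.

Now the calculation. The path has a single stage. The optimised ring has C2-C5 measuring 1.53 Å at the reactant end of the path and C4-C5 measuring 1.52 Å. The transition state has C2-C5 measuring 2.19 Å at the transition state; the forecast of 2.18 Å for C2-C5 is 0.01 Å shorter than the calculated value and counts as a hit. The other breaking bond stands as C4-C5 measuring 2.09 Å. The forecast of 2.22 Å for C4-C5 is 0.13 Å longer than the calculated value and counts as a hit.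

The next question is how far each bond has come. Bond orders are Wiberg bond orders in the IAO basis and charges are IAO charges, at B3LYP-D3(BJ)/def2-SVP. The two breaking bonds show a bond order of 0.36 for C2-C5 at the transition state and a bond order of 0.42 for C4-C5. The bonds of the emerging diene show a bond order of 1.44 for C2-C9, a bond order of 1.38 for C6-C4 and a bond order of 1.31 for C9-C6. The departing carbonyl group has a bond order of 2.27 for C5-O1.

The charges go with these bonds. The carbonyl carbon appears as C5 with a charge of 0.39 e at the reactant end of the path, and then as C5 with a charge of 0.21 e at the transition state. One methylene end appears as C2 with a charge of -0.30 e at the reactant end of the path, and then as C2 with a charge of -0.27 e at the transition state. The other appears as C4 with a charge of -0.30 e at the reactant end of the path, and then as C4 with a charge of -0.24 e at the transition state.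

Progress along the path can be stated bond by bond: C2-C5 has made 63% of its change in bond order, and C4-C5 has made 57% of its change in bond order. The two breaking bonds have made 60% of their change in bond order on average. The blind forecast that the transition state would be central holds: the saddle point is central.

Next come the energies: what follows is electronic energy at B3LYP-D3(BJ)/def2-TZVP on geometries from B3LYP-D3(BJ)/def2-SVP in the gas phase wherever nothing else is named, with each barrier counted from the reactant at its lowest located minimum. For the products, carbon monoxide and the diene `C=C(C(=C)c1cccc(Cl)c1)C(=O)OC`, the calculation has a reaction energy in electronic energy between the separate, relaxed molecules of the two sides at B3LYP-D3(BJ)/def2-TZVP//B3LYP-D3(BJ)/def2-SVP in the gas phase that comes to 26.0 kcal/mol. For the climb to the transition state, with the saddle point and the minima on both sides kept as optimised at B3LYP-D3(BJ)/def2-SVP, the barrier in electronic energy above the reactant at its lowest located minimum in the gas phase comes to 55.5 kcal/mol at B3LYP-D3(BJ)/def2-SVP, 55.6 kcal/mol at B3LYP/6-31G(d), 54.4 kcal/mol at M06-2X/def2-TZVP, 56.4 kcal/mol at ωB97M-V/def2-TZVP and 51.6 kcal/mol at B3LYP-D3(BJ)/def2-TZVP. The blind forecast of 46.0 kcal/mol for the barrier in electronic energy above the reactant at its lowest located minimum at B3LYP-D3(BJ)/def2-TZVP//B3LYP-D3(BJ)/def2-SVP in the gas phase lies 5.6 kcal/mol under the calculated value.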